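`C=C([CH:4]=[C:2]=[CH2:9])[N:7](C)O`

Four atoms make up the ring in which the bonds change at the saddle point. N7 and C2 are two of them, C4 is the third, and the fourth is the carbon that carries both N7 and C4 and bears a methylene group of its own.

What does the open-chain molecule look like? The reactant is `C=C([CH:4]=[C:2]=[CH2:9])[N:7](C)O`. N7 carries a methyl group and a hydroxyl group. C4 is drawn with a double bond to C2, and C2 with a second double bond to the terminal methylene C9.

Which bond has to be made? N7-C2 forms, and nothing is broken outright. The product is `C=C1[CH-:4][C:2](=[CH2:9])[N+:7]1(C)O`. In the drawing N7 now holds a positive formal charge and C4 a negative formal charge. C2-C4 drops to a single bond. C9 is still drawn as a methylene group doubly bonded to C2.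

How are the energies of this closure counted? For everything below, the level is B3LYP-D3(BJ)/def2-SVP in the gas phase and the energies are given in electronic energy, unless something else is named; a barrier is counted from the minimum at the reactant end of the path. The saddle point and the minima on both sides of it were optimised at that level, and the other two levels are single points on those structures.

How high is the climb to the saddle point, and what does each level make of it? For the closure of N7-C2 the calculation finds that, keeping the structures of the saddle point and of the minima on both sides as B3LYP-D3(BJ)/def2-SVP gave them, the barrier in electronic energy above the minimum at the reactant end of the path in the gas phase is 33.5 kcal/mol at B3LYP-D3(BJ)/def2-SVP, 35.9 kcal/mol at M06-2X/def2-TZVP and 34.8 kcal/mol at ωB97M-V/def2-TZVP.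

What does the closed product cost against the open chain? At the geometry's own level the calculation gives a reaction energy of 26.3 kcal/mol in electronic energy between the minima at the two ends of the path at B3LYP-D3(BJ)/def2-SVP in the gas phase. The next level in turn gives a reaction energy of 25.4 kcal/mol in electronic energy between the minima at the two ends of the path at M06-2X/def2-TZVP//B3LYP-D3(BJ)/def2-SVP in the gas phase. The third gives a reaction energy of 25.8 kcal/mol in electronic energy between the minima at the two ends of the path at ωB97M-V/def2-TZVP//B3LYP-D3(BJ)/def2-SVP in the gas phase.

How much does the barrier move when the level is exchanged? For the first exchange, in electronic energy in the gas phase, the change from B3LYP-D3(BJ)/def2-SVP to M06-2X/def2-TZVP//B3LYP-D3(BJ)/def2-SVP raises the barrier, counted from the minimum at the reactant end of the path, by 2.3 kcal/mol. For the second exchange, in electronic energy in the gas phase, the change from B3LYP-D3(BJ)/def2-SVP to ωB97M-V/def2-TZVP//B3LYP-D3(BJ)/def2-SVP raises the barrier, counted from the minimum at the reactant end of the path, by 1.2 kcal/mol.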